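The problem as it is set. Given the step `C[C@:9]1([O:3][C:6](N)=O)C[N:7]1O>>C[C:9](C[N:7](O)[C:6](N)=O)=[O:3]`, how high is the barrier, and where between the two sides does the transition state stand? On the convention in which the answer is wanted: what follows is electronic energy at B3LYP-D3/TZVP in the gas phase wherever nothing else is named, with each barrier counted from the reactant as the data set optimised it on its own. Bond orders and charges are ours, at B3LYP-D3(BJ)/def2-SVP on the geometries of the RGD1 data set; the energies are that set's own, at B3LYP-D3/TZVP; the set assigned the saddle point to this reaction with a trained classifier, and it reports no path followed from it at a DFT level. The data set lists this step in the opposite direction: the side told here as the reactant is the one that it lists as the product, and the barrier told here is counted from the data set's own energies of the saddle point and of that side.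

What has to be known to begin with is which bonds change, and that can be read off the drawn structures. In the reactant `C[C@:9]1([O:3][C:6](N)=O)C[N:7]1O`, the ring carbon C9 carries a methyl group and the oxygen O3, and O3 carries the carbamoyl carbon C6. The nitrogen N7 sits in the three-membered ring beside C9 and bears a hydroxyl group. In the product `C[C:9](=[O:3])C[N:7](O)[C:6](N)=O`, the small ring is gone. N7-C9 breaks. C6-O3 breaks. N7-C6 forms. C9-O3 rises to a double bond, that of a ketone. The four atoms N7, C9, O3 and C6 make up a ring of four at the transition state, and the carbamoyl group stands on oxygen in the reactant and on nitrogen in the product.

What would one say about the barrier with the structures alone? The forecaster reasoned that a four-centre shift of an acyl group from oxygen to nitrogen is costly in itself, with bent angles at the migrating carbon. It thought that the opening of the small ring and the hydroxyl group on nitrogen would ease the cost, and that the new ketone and the urea unit would help as well. The forecaster concluded that the barrier should remain a real obstacle despite a large release of energy.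

How high, then? The calculation gives a barrier of 40.5 kcal/mol in electronic energy at B3LYP-D3/TZVP in the gas phase (above the reactant as the data set optimised it on its own). On the barrier: the blind forecast of 31.0 kcal/mol for the barrier in electronic energy at B3LYP-D3/TZVP in the gas phase (above the reactant as the data set optimised it on its own) lies 9.5 kcal/mol under the calculated value. What about the two sides against each other? The calculation gives a -28.3 kcal/mol reaction energy in electronic energy at B3LYP-D3/TZVP in the gas phase (between the molecules of the two sides, each as the data set optimised it on its own). For the way back it gives a reverse barrier of 68.8 kcal/mol in electronic energy at B3LYP-D3/TZVP in the gas phase (above the product as the data set optimised it on its own).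

The next thing to know is the geometry of the four-membered arrangement. The forecaster pictured N7 closing on C6 before the two breaking bonds had changed much. It expected C6-O3 to be moderately stretched, and it expected N7-C9 to be stretched further because the ring and the hydroxyl group should soften that bond.

At the saddle point the calculation finds lengths of 1.51 Å for N7-C9 and 1.84 Å for C6-O3 and 1.67 Å for N7-C6 at the transition state. On the ring bond: the forecast of 1.95 Å for N7-C9 is 0.44 Å longer than the calculated value. On the bond from the carbamoyl carbon to oxygen: the forecast of 1.85 Å for C6-O3 is 0.01 Å longer than the calculated value and counts as a hit.

Lengths alone do not say how much of each bond remains, and a second measure is needed. Its definition: the bond orders are of Wiberg's kind, in the IAO basis and the charges are IAO charges, at B3LYP-D3(BJ)/def2-SVP on the data set's geometries. By that measure the calculation gives N7-C9 with a bond order of 0.79 at the transition state, C6-O3 with a bond order of 0.42 and N7-C6 with a bond order of 0.61. The carbon-oxygen bond of the coming ketone appears as C9-O3 with a bond order of 1.11.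

How far has each bond come, set against its values in reactant and product? For the ring bond, N7-C9 has made 18% of its change in bond order at the transition state. For the other two, C6-O3 has made 58% of its change in bond order, and N7-C6 has made 53% of its change in bond order. On the two breaking bonds: at the transition state, N7-C9 is less advanced than C6-O3. On the two bonds at nitrogen: at the transition state, N7-C6 is further along than N7-C9.

The last question is where the transition state stands as a whole. Over the three bonds, on average the three forming and breaking bonds stand at 43% of their change in bond order at the transition state, and the saddle point is central.

Answer: a barrier of 40.5 kcal/mol in electronic energy at B3LYP-D3/TZVP in the gas phase (above the reactant as the data set optimised it on its own); a central transition state.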